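Both paths start from the same two molecules, and both end in a five-membered ring. One molecule is the dipole `FC(F)(F)[C:3]#[N+:4][S-:8]`: C3 carries the trifluoromethyl group and is triple-bonded to N4, N4 bears the formal plus charge, and S8, at the end of the chain, bears the formal minus charge. The other is `C/[CH:1]=[N:9]/c1ccccc1`, with a double bond between C1 and N9, a methyl group on C1 and a phenyl ring on N9. Each path makes two new bonds between these molecules. In both, C1-N9 drops to a single bond, and C3-N4 ends up drawn as a double bond. C3 and S8 are the two ends of the dipole that take new bonds; N4, in the middle, takes none. Across from them stand C1 and N9.

The fork is simply the pairing of those four atoms. One pairing joins C1 to C3 and N9 to S8, as drawn in `FC(F)(F)[C:3]#[N+:4][S-:8].C/[CH:1]=[N:9]/c1ccccc1>>C[C@@H:1]1[C:3](C(F)(F)F)=[N:4][S:8][N:9]1c1ccccc1`.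

The carbon to dipole carbon path: this way round is one of two ways in which these two partners could add; calculation alone does not settle which way such partners take in an experiment.

Here C3-C1 and S8-N9 are the new bonds. In the product `C[C@@H:1]1[C:3](C(F)(F)F)=[N:4][S:8][N:9]1c1ccccc1`, C1 stands between C3 and N9, and S8 stands between N4 and N9. The other pairing joins C1 to S8 and N9 to C3, as drawn in `FC(F)(F)[C:3]#[N+:4][S-:8].C/[CH:1]=[N:9]/c1ccccc1>>C[C@@H:1]1[S:8][N:4]=[C:3](C(F)(F)F)[N:9]1c1ccccc1`. Now C3-N9 and S8-C1 are the new bonds. In the product `C[C@@H:1]1[S:8][N:4]=[C:3](C(F)(F)F)[N:9]1c1ccccc1`, C1 stands between S8 and N9, and C3 carries N9 beside its trifluoromethyl group. This one is the carbon to dipole sulfur path. Each name just records what C1 gets paired with.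

Open questions for these notes: how far has each new bond come at its transition state, how high is each barrier, and in what ways do the two transition states differ?

Start with the carbon to dipole carbon path. Bond orders are Wiberg bond orders in the IAO basis, at B3LYP-D3(BJ)/def2-SVP. How far have C3-C1 and S8-N9 got at the saddle point? C3-C1 has made 37% of its change in bond order at the transition state of the carbon to dipole carbon path, and S8-N9 has made 22% of its change in bond order.

Now the carbon to dipole sulfur path, with its pair C3-N9 and S8-C1. C3-N9 has made 29% of its change in bond order at the transition state of the carbon to dipole sulfur path, and S8-C1 has made 10% of its change in bond order.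

With both saddle points described, the next question is how high each one stands. Barriers are counted from the separated molecules; unless something else is named they are given in electronic energy, in the gas phase, at ωB97M-V/def2-TZVP//B3LYP-D3(BJ)/def2-SVP. In the calculation, going from the carbon to dipole sulfur path to the carbon to dipole carbon path raises the barrier in electronic energy above the separated molecules at ωB97M-V/def2-TZVP//B3LYP-D3(BJ)/def2-SVP in the gas phase by 12.9 kcal/mol, from -2.1 kcal/mol to 10.8 kcal/mol. The carbon to dipole sulfur path is favoured over the carbon to dipole carbon path, of the paths computed.

What sets the two transition states apart? Take the overall progress of the new bonds to begin with. The mean share of their change in bond order that the two forming bonds have made at the transition state of the carbon to dipole sulfur path, 20%, is smaller than that at the transition state of the carbon to dipole carbon path, 29%. Next, how evenly do the two new bonds move on each path? The synchronicity at the transition state of the carbon to dipole sulfur path, 0.51, is smaller than that at the transition state of the carbon to dipole carbon path, 0.76. Inside the carbon to dipole sulfur path, how do the two new bonds stand against each other? At the transition state of the carbon to dipole sulfur path, S8-C1 is less advanced than C3-N9. And where does each saddle point lie along its own path? The transition state is early in both paths.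

Now the other end of each path, the two ring products. The reaction energy in electronic energy between the separate, relaxed molecules of the two sides at ωB97M-V/def2-TZVP//B3LYP-D3(BJ)/def2-SVP in the gas phase on the carbon to dipole sulfur path, -54.4 kcal/mol, is lower than that on the carbon to dipole carbon path, -45.4 kcal/mol.

One last entry for my own reference, to read beside the gap noted above: the two barriers from the geometry calculations themselves. The barrier in electronic energy above the separated molecules at B3LYP-D3(BJ)/def2-SVP in the gas phase on the carbon to dipole carbon path, 3.6 kcal/mol, is higher than that on the carbon to dipole sulfur path, -6.7 kcal/mol.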